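Start with the ring of atoms in which the bonds change, and read it off the reaction as drawn: `CO[B:7](OC)[CH2:2]/[CH:3]=[CH:6]/Cl.c1coc([CH:9]=[O:1])n1>>CO[B:7](OC)[O:1][C@@H:9](c1ncco1)[C@H:6](Cl)[CH:3]=[CH2:2]`. Which atoms belong to it? Walk along the boron reactant, and you meet B7, which carries two methoxy groups and the carbon chain. C2 is the methylene end of that chain, bonded to boron; C3 and C6 share the double bond, and a chlorine sits on C6. The aldehyde brings C9 and O1, and C9 bears the oxazole ring. Now compare the product with the two reactants, and you see that C6 has become bonded to C9 and O1 to B7. At the transition state, then, the reacting atoms form a ring of six, B7, C2, C3, C6, C9 and O1, and this ring is a boat.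

What happens around it? C6-C9 forms, a new carbon-carbon bond. Notice where it lands: on C6, the carbon with the chlorine, and not on C2, the carbon that held boron. B7-O1 forms and C2-B7 breaks, so boron leaves the chain and ends up bonded to three oxygens. C3-C2 rises to a double bond and C6-C3 drops to a single bond, so the chain now ends in a vinyl group. O1-C9 drops to a single bond, and O1 links C9 to boron. Count them and you have two bonds forming, one breaking and three changing order.

What do you get at the two carbons of the new bond? C6 carries hydrogen, chlorine, the vinyl group and C9, while C9 carries hydrogen, O1, the oxazole ring and C6. The product as drawn therefore has two stereocentres, each with a defined handedness.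

How high is the barrier for this step? Energies are electronic, at B3LYP-D3(BJ)/def2-SVP; the barrier is counted from the complex of the two partners; each number in a solvent rests on single points at the gas-phase geometries and is set against the gas phase; 0.5 kcal/mol or less counts as about the same. The calculation gives the step a barrier of 19.5 kcal/mol in the gas phase. The conductor-like model lowers the barrier by 0.4 kcal/mol in acetonitrile and lowers it by 0.3 kcal/mol in toluene: both count as about the same as in the gas phase. SMD lowers the barrier by 0.3 kcal/mol in acetonitrile and raises it by 0.1 kcal/mol in toluene: both count as about the same as in the gas phase. For each solvent the two continuum models, the conductor-like one and SMD, give barriers within 0.5 kcal/mol of each other. Charges are IAO charges. The labelled atoms are O1 and C9 of the aldehyde group, B7, and C2, C3 and C6 of the carbon chain; at them C6-C9 and B7-O1 form, C2-B7 breaks, C3-C2 rises to a double bond, and C6-C3 and O1-C9 each drop to a single bond. The labelled atoms bear 0.22 e less charge, whatever its sign, at the transition state than at the reactant end of the path. Of every 100 steps computed alike whose labelled atoms bear over 0.10 e less charge, signs aside, at the transition state, acetonitrile in the conductor-like model lowers the barrier in 30, leaves it about the same in 35 and raises it in 35: this step is one of the 35 with about the same barrier; in SMD acetonitrile leaves this step's barrier about the same.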